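Notes for later, starting from the drawing. The reaction as drawn: `[CH2:5]=[CH:7][CH:4]=[O:8].CS/[CH:2]=[CH:3]/C>>CS[C@H:2]1[O:8][CH:4]=[CH:7][CH2:5][C@@H:3]1C`. C2 carries the methylthio group and C3 carries a methyl group, and the alkene double bond joins the two. On the other partner, C4 is the carbonyl carbon with O8 on it, C7 sits next to C4, and C5 is the methylene end of the carbon-carbon double bond. As drawn, C5-C3 and O8-C2 are the new bonds, so two bonds form. C4-O8 drops to a single bond, C5-C7 drops to a single bond, C3-C2 drops to a single bond, and C7-C4 rises to a double bond.

The step drawn here, read from left to right, is a hetero-Diels-Alder reaction of a heterodiene with an alkene. The donor group on the alkene sits under the heterodiene's two inner atoms, and the group on the alkene's other carbon points away from them.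

The forecaster reasoned that the carbonyl oxygen would make the heterodiene electron-poor. It reasoned that the methylthio group would raise the filled orbital of the alkene. The forecaster expected a barrier clearly lower than for an unactivated alkene adding to the same heterodiene. For the reaction energy the forecaster reasoned that three pi bonds, one of them a carbonyl pi bond, would be traded for two sigma bonds and a new enol ether pi bond. It thought the carbonyl pi bond strong, and it expected a downhill step that releases less than an all-carbon cycloaddition would. It expected the enol ether to keep some conjugation.

Now to the height of the saddle point. The level is ωB97M-V/def2-TZVP//B3LYP-D3(BJ)/def2-SVP in the gas phase, the energies are given in electronic energy and a barrier is counted from the separated molecules, unless something else is named. The calculation gives a barrier that comes to 16.4 kcal/mol above the separated molecules, in electronic energy at ωB97M-V/def2-TZVP//B3LYP-D3(BJ)/def2-SVP in the gas phase. On the height of this barrier, the blind forecast of 17.0 kcal/mol for the barrier in electronic energy above the separated molecules at ωB97M-V/def2-TZVP//B3LYP-D3(BJ)/def2-SVP in the gas phase lies 0.6 kcal/mol over the calculated value and counts as a hit.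

With zero-point energy in, the step has a barrier that comes to 18.8 kcal/mol above the separated molecules, in electronic energy with zero-point energy at ωB97M-V/def2-TZVP//B3LYP-D3(BJ)/def2-SVP in the gas phase. Enthalpy comes next, with a barrier that comes to 17.6 kcal/mol above the separated molecules, in enthalpy at ωB97M-V/def2-TZVP//B3LYP-D3(BJ)/def2-SVP in the gas phase. The free energy of activation is the free-energy difference between the saddle point and the starting point, the quantity that goes into the rate constant of the step. The harmonic treatment yields a barrier that comes to 32.5 kcal/mol above the separated molecules, in free energy (harmonic, 1 atm) at ωB97M-V/def2-TZVP//B3LYP-D3(BJ)/def2-SVP in the gas phase. The low modes get their own treatment in a barrier that comes to 32.6 kcal/mol above the separated molecules, in free energy (low modes after Grimme, 1 atm) at ωB97M-V/def2-TZVP//B3LYP-D3(BJ)/def2-SVP in the gas phase. The standard state is the last switch, and the harmonic route ends at a barrier that comes to 30.6 kcal/mol above the separated molecules, in free energy (harmonic, 1 M) at ωB97M-V/def2-TZVP//B3LYP-D3(BJ)/def2-SVP in the gas phase. The Grimme route ends at a barrier that comes to 30.7 kcal/mol above the separated molecules, in free energy (low modes after Grimme, 1 M) at ωB97M-V/def2-TZVP//B3LYP-D3(BJ)/def2-SVP in the gas phase.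

Then the zero of the count. The reactant end of the path is a minimum of its own, the complex of the two partners. Counted from there, the step has a barrier that comes to 20.7 kcal/mol above the complex of the two partners, in electronic energy at ωB97M-V/def2-TZVP//B3LYP-D3(BJ)/def2-SVP in the gas phase. The free-energy counterpart with the Grimme low modes is a barrier that comes to 24.0 kcal/mol above the complex of the two partners, in free energy (low modes after Grimme, 1 atm) at ωB97M-V/def2-TZVP//B3LYP-D3(BJ)/def2-SVP in the gas phase.

That leaves where the step ends up. The blind forecast of -20.0 kcal/mol for the reaction energy in electronic energy between the separate, relaxed molecules of the two sides at ωB97M-V/def2-TZVP//B3LYP-D3(BJ)/def2-SVP in the gas phase lies 11.7 kcal/mol over the calculated value. The step has a -31.7 kcal/mol reaction energy between the separate, relaxed molecules of the two sides, in electronic energy at ωB97M-V/def2-TZVP//B3LYP-D3(BJ)/def2-SVP in the gas phase. The path has a -26.4 kcal/mol reaction energy between the minima at the two ends of the path, in electronic energy at ωB97M-V/def2-TZVP//B3LYP-D3(BJ)/def2-SVP in the gas phase. The same two minima have a -23.1 kcal/mol reaction energy between the minima at the two ends of the path, in electronic energy at B3LYP-D3(BJ)/def2-SVP in the gas phase.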